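`CC(=O)[N-:7][N+:1](C)=[CH2:3].CCC[CH:5]=[CH2:4]`

Student: If a paper quotes a barrier for this cycloaddition, how far does that number depend on the level at which it was evaluated?

Tutor: Let us begin with the bonds. Two new bonds are needed: C3-C4 forms, and N7-C5 forms. In `CC(=O)[N-:7][N+:1](C)=[CH2:3]` the methylene carbon C3 is drawn with a double bond to the positively charged N1, and N1 is joined to N7, which carries the negative charge and the acetyl group. In `CCC[CH:5]=[CH2:4]` the terminal carbon C4 is doubly bonded to C5, the carbon that holds the propyl chain. As the ring closes, C3-N1 drops to a single bond, and C4-C5 drops to a single bond as well. The product `CCC[C@H:5]1[N:7](C(C)=O)[N:1](C)[CH2:3][CH2:4]1` is a five-membered ring made of C3, C4, C5, N7 and N1. The saddle point that was located has the endo shape.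

The saddle point and the minima on both sides were optimised at B3LYP-D3(BJ)/def2-SVP; each of the other levels is a single point on those structures. A word on conventions: energies are given in electronic energy at B3LYP-D3(BJ)/def2-SVP in the gas phase, unless something else is named, and a barrier is counted from the separated molecules.

What does leaving the geometry's own level do to the barrier? Take the levels one at a time, starting with a change of level that keeps a small basis set: going from B3LYP-D3(BJ)/def2-SVP to B3LYP/6-31G(d)//B3LYP-D3(BJ)/def2-SVP, in electronic energy in the gas phase, raises the barrier, counted from the separated molecules, by 8.4 kcal/mol (this shift includes the effect of dropping the dispersion correction). Next, going from B3LYP-D3(BJ)/def2-SVP to B3LYP/def2-SVP//B3LYP-D3(BJ)/def2-SVP, in electronic energy in the gas phase, raises the barrier, counted from the separated molecules, by 8.7 kcal/mol. For the third level, going from B3LYP-D3(BJ)/def2-SVP to B3LYP-D3(BJ)/def2-TZVP//B3LYP-D3(BJ)/def2-SVP, in electronic energy in the gas phase, raises the barrier, counted from the separated molecules, by 3.6 kcal/mol. Finally, going from B3LYP-D3(BJ)/def2-SVP to M06-2X/def2-TZVP//B3LYP-D3(BJ)/def2-SVP, in electronic energy in the gas phase, raises the barrier, counted from the separated molecules, by 6.1 kcal/mol.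

How high, then, is the barrier at each level? For the geometry's own level the answer is a barrier of 6.5 kcal/mol in electronic energy above the separated molecules at B3LYP-D3(BJ)/def2-SVP in the gas phase. The single points come in the same order. The calculation gives a barrier of 14.9 kcal/mol in electronic energy above the separated molecules at B3LYP/6-31G(d)//B3LYP-D3(BJ)/def2-SVP in the gas phase. After that stands a barrier of 15.2 kcal/mol in electronic energy above the separated molecules at B3LYP/def2-SVP//B3LYP-D3(BJ)/def2-SVP in the gas phase. The third single point yields a barrier of 10.1 kcal/mol in electronic energy above the separated molecules at B3LYP-D3(BJ)/def2-TZVP//B3LYP-D3(BJ)/def2-SVP in the gas phase. The remaining entry is a barrier of 12.6 kcal/mol in electronic energy above the separated molecules at M06-2X/def2-TZVP//B3LYP-D3(BJ)/def2-SVP in the gas phase.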